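The question: how high is the barrier of the step below, and what does that number depend on?

In `C1CC1[N+:5](=[CH2:4])[O-:8].O=C/[CH:6]=[CH:2]/C(F)(F)F>>O=C[C@@H:6]1[O:8][N:5](C2CC2)[CH2:4][C@H:2]1C(F)(F)F`, N5 carries a cyclopropyl group and is bonded to O8 and to the methylene end C4, while C6 carries the formyl group and C2 carries the trifluoromethyl group. Two bonds form, C4-C2 and O8-C6, and the ring they close has five atoms. C2-C6 drops to a single bond, and C4-N5 drops to a single bond. The step drawn here, read from left to right, is a 1,3-dipolar cycloaddition of a nitrone to an alkene.

The forecaster reasoned that a nitrone free of carbon substituents would be a fairly nucleophilic dipole. It reasoned that the aldehyde and trifluoromethyl groups would make the alkene markedly electron-poor. That pairing should bring the barrier below that of a plain alkene, since the nitrone was expected to donate into the low-lying empty orbital of its partner. The forecaster expected a strongly exothermic reaction from trading two pi bonds for two sigma bonds. It thought that the lost conjugation between the alkene and the aldehyde group would cost some energy.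

The setting, unless another is named: electronic energy, ωB97M-V/def2-TZVP//B3LYP-D3(BJ)/def2-SVP, the gas phase, with a barrier measured from the separated molecules. The calculation gives a barrier that comes to 4.7 kcal/mol in electronic energy above the separated molecules at ωB97M-V/def2-TZVP//B3LYP-D3(BJ)/def2-SVP in the gas phase. The blind forecast of 11.5 kcal/mol for the barrier in electronic energy above the separated molecules at ωB97M-V/def2-TZVP//B3LYP-D3(BJ)/def2-SVP in the gas phase lies 6.8 kcal/mol over the calculated value.

Now the kinds of energy, taken in turn. Zero-point energy comes next, with a barrier that comes to 6.3 kcal/mol in electronic energy with zero-point energy above the separated molecules at ωB97M-V/def2-TZVP//B3LYP-D3(BJ)/def2-SVP in the gas phase. Enthalpy brings a barrier that comes to 5.7 kcal/mol in enthalpy above the separated molecules at ωB97M-V/def2-TZVP//B3LYP-D3(BJ)/def2-SVP in the gas phase. The step to free energy yields a barrier that comes to 19.5 kcal/mol in free energy (harmonic, 1 atm) above the separated molecules at ωB97M-V/def2-TZVP//B3LYP-D3(BJ)/def2-SVP in the gas phase. The low modes after Grimme lead to a barrier that comes to 20.2 kcal/mol in free energy (low modes after Grimme, 1 atm) above the separated molecules at ωB97M-V/def2-TZVP//B3LYP-D3(BJ)/def2-SVP in the gas phase.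

A standard state for dissolved molecules counts each species at a fixed molar concentration, in place of a fixed gas pressure. On that footing the harmonic treatment shows a barrier that comes to 17.6 kcal/mol in free energy (harmonic, 1 M) above the separated molecules at ωB97M-V/def2-TZVP//B3LYP-D3(BJ)/def2-SVP in the gas phase. The Grimme treatment of the low modes then shows a barrier that comes to 18.3 kcal/mol in free energy (low modes after Grimme, 1 M) above the separated molecules at ωB97M-V/def2-TZVP//B3LYP-D3(BJ)/def2-SVP in the gas phase.

The count can also start elsewhere, at the complex of the two partners. From there the climb appears as a barrier that comes to 14.0 kcal/mol in electronic energy above the complex of the two partners at ωB97M-V/def2-TZVP//B3LYP-D3(BJ)/def2-SVP in the gas phase. The same start serves for a barrier that comes to 15.6 kcal/mol in free energy (harmonic, 1 M) above the complex of the two partners at ωB97M-V/def2-TZVP//B3LYP-D3(BJ)/def2-SVP in the gas phase. How far apart do the two zeros lie? Counted from the complex of the two partners the barrier in electronic energy at B3LYP-D3(BJ)/def2-SVP in the gas phase is 12.9 kcal/mol higher than counted from the separated molecules. One caution: in a basis of this size each partner borrows the other's basis functions once the two are close, which lowers the complex and the transition state by a few kcal/mol against the separated molecules (basis-set superposition).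

Where does the step lead? The calculation finds a -21.5 kcal/mol reaction energy in electronic energy between the minima at the two ends of the path at ωB97M-V/def2-TZVP//B3LYP-D3(BJ)/def2-SVP in the gas phase. The geometry method has a -14.1 kcal/mol reaction energy in electronic energy between the minima at the two ends of the path at B3LYP-D3(BJ)/def2-SVP in the gas phase. Next stands a -38.4 kcal/mol reaction energy in electronic energy between the separate, relaxed molecules of the two sides at ωB97M-V/def2-TZVP//B3LYP-D3(BJ)/def2-SVP in the gas phase. The blind forecast of -33.0 kcal/mol for the reaction energy in electronic energy between the separate, relaxed molecules of the two sides at ωB97M-V/def2-TZVP//B3LYP-D3(BJ)/def2-SVP in the gas phase lies 5.4 kcal/mol over the calculated value.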